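Notes to self, pyrone step. Start with what sits where. In the ring of `O=c1[cH:9][c:7](C(F)(F)F)[cH:1][cH:4]o1`, C4 is bonded to the ring oxygen, C9 is bonded to the carbonyl carbon, and C7, next to C9, carries the trifluoromethyl group. In `[CH:6]#[C:8]SC`, the methylthio group sits on C8 and C6 carries a hydrogen. The step as drawn: `O=c1o[cH:4][cH:1][c:7](C(F)(F)F)[cH:9]1.CS[C:8]#[CH:6]>>CS[C:8]1=[CH:6][C@H:4]2OC(=O)[C@@H:9]1[C:7](C(F)(F)F)=[CH:1]2`. The step drawn here, read from left to right, is a Diels-Alder reaction of a 2-pyrone with an alkyne. Two bonds form, C9-C8 and C4-C6. The drawn product has double bonds at C7-C1 and C8-C6.

The forecaster reasoned that a simple open diene would come out strongly ahead in trading pi bonds for two new sigma bonds. It thought the pyrone would pay a price for giving up its delocalized ring. The forecaster concluded that the step would release energy, but less than an open diene would. For the barrier, the trifluoromethyl group was expected to drain electron density from the ring and make C4 and C9 electrophilic. The sulfur lone pair was expected to push density onto C6 and make it the nucleophilic end of the alkyne. The forecaster argued that this polarity matching should lower the barrier. It reasoned that the bending alkyne and the pyrone's lost delocalization would keep the barrier from falling to that of an activated diene with an activated alkene.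

Now the numbers. Unless something else is named, an energy here is an electronic energy at ωB97M-V/def2-TZVP on geometries from B3LYP-D3(BJ)/def2-SVP in the gas phase, and a barrier is counted from the separated molecules. The calculation has a barrier in electronic energy above the separated molecules at ωB97M-V/def2-TZVP//B3LYP-D3(BJ)/def2-SVP in the gas phase that comes to 20.3 kcal/mol. As to the climb, the blind forecast of 25.0 kcal/mol for the barrier in electronic energy above the separated molecules at ωB97M-V/def2-TZVP//B3LYP-D3(BJ)/def2-SVP in the gas phase came out 4.7 kcal/mol too high.

Next, the kind of energy. Zero-point energy comes in with a barrier in electronic energy with zero-point energy above the separated molecules at ωB97M-V/def2-TZVP//B3LYP-D3(BJ)/def2-SVP in the gas phase that comes to 20.7 kcal/mol. Enthalpy gives a barrier in enthalpy above the separated molecules at ωB97M-V/def2-TZVP//B3LYP-D3(BJ)/def2-SVP in the gas phase that comes to 20.4 kcal/mol. Free energy brings a barrier in free energy (harmonic, 1 atm) above the separated molecules at ωB97M-V/def2-TZVP//B3LYP-D3(BJ)/def2-SVP in the gas phase that comes to 32.5 kcal/mol. Treating the low modes after Grimme gives a barrier in free energy (low modes after Grimme, 1 atm) above the separated molecules at ωB97M-V/def2-TZVP//B3LYP-D3(BJ)/def2-SVP in the gas phase that comes to 33.8 kcal/mol. The standard state of a free energy for a dissolved species is the reference concentration at which that species is counted. The harmonic treatment then has a barrier in free energy (harmonic, 1 M) above the separated molecules at ωB97M-V/def2-TZVP//B3LYP-D3(BJ)/def2-SVP in the gas phase that comes to 30.6 kcal/mol. With the Grimme treatment, the same change of state gives a barrier in free energy (low modes after Grimme, 1 M) above the separated molecules at ωB97M-V/def2-TZVP//B3LYP-D3(BJ)/def2-SVP in the gas phase that comes to 32.0 kcal/mol.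

Now the zero of the count. The reactant end of the path is a complex of the two partners, a starting point of its own. From there the calculation has a barrier in electronic energy above the complex of the two partners at ωB97M-V/def2-TZVP//B3LYP-D3(BJ)/def2-SVP in the gas phase that comes to 26.6 kcal/mol. Free energy counted from that complex gives a barrier in free energy (low modes after Grimme, 1 M) above the complex of the two partners at ωB97M-V/def2-TZVP//B3LYP-D3(BJ)/def2-SVP in the gas phase that comes to 27.3 kcal/mol. The gap between the two zeros has its own number. Counted from the complex of the two partners the barrier in electronic energy at B3LYP-D3(BJ)/def2-SVP in the gas phase is 8.4 kcal/mol higher than counted from the separated molecules. One caution: in a basis of this size each partner borrows the other's basis functions once the two are close, which lowers the complex and the transition state by a few kcal/mol against the separated molecules (basis-set superposition).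

That leaves where the step leads. The step shows a reaction energy in electronic energy between the minima at the two ends of the path at ωB97M-V/def2-TZVP//B3LYP-D3(BJ)/def2-SVP in the gas phase that comes to -37.5 kcal/mol. Beside it stands a reaction energy in electronic energy between the minima at the two ends of the path at B3LYP-D3(BJ)/def2-SVP in the gas phase that comes to -34.5 kcal/mol. There is also a reaction energy in electronic energy between the separate, relaxed molecules of the two sides at ωB97M-V/def2-TZVP//B3LYP-D3(BJ)/def2-SVP in the gas phase that comes to -43.8 kcal/mol. On the overall energy of the step, the blind forecast of -23.0 kcal/mol for the reaction energy in electronic energy between the separate, relaxed molecules of the two sides at ωB97M-V/def2-TZVP//B3LYP-D3(BJ)/def2-SVP in the gas phase came out 20.8 kcal/mol too high.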